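A: Read the two rings as drawn. In `C[C@H:6]1[CH:3]=[CH:4][CH2:5][N:8]=[N:9]1` and `CC(C)(C)OC(=O)[C@H:6]1[CH:3]=[CH:4][CH2:5][N:8]=[N:9]1` six atoms close the ring: C3, C4, C5, N8, N9 and C6. C6 carries a methyl in one and a tert-butoxycarbonyl in the other, and C5 is a plain methylene in both.

B: Does that group stand near the bonds that change?

A: It sits on a reacting atom. C6-N9 breaks and C5-N8 breaks, and dinitrogen leaves. C6-C3 and C4-C5 rise to double bonds, N8-N9 rises to a triple bond, and C3-C4 drops to a single bond.

B: What did the forecaster make of that from the structures alone?

A: The forecaster reasoned that density would gather on C6 as C6-N9 stretched. It thought a methyl would help there only weakly. It argued that the ester carbonyl would be a better partner for the forming C6-C3 double bond. It also expected the ester to polarize C6-N9 and make that bond easier to stretch. The forecaster concluded that the ester ring should have the lower barrier, and it guessed a size for the gap.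

B: Energies, then.

A: Barriers are counted from the reactant at its lowest located minimum; unless something else is named they are given in electronic energy, in the gas phase, at ωB97M-V/def2-TZVP//B3LYP-D3(BJ)/def2-SVP. The blind forecast that the tert-butoxycarbonyl member would have the lower barrier holds: the barrier in electronic energy above the reactant at its lowest located minimum at ωB97M-V/def2-TZVP//B3LYP-D3(BJ)/def2-SVP in the gas phase for the methyl member, 15.7 kcal/mol, is higher than that for the tert-butoxycarbonyl member, 13.0 kcal/mol.

B: And the size of the gap?

A: The blind forecast of 2.5 kcal/mol for the gap by which the tert-butoxycarbonyl member would lie below the other, both barriers taken in electronic energy above the reactant at its lowest located minimum at ωB97M-V/def2-TZVP//B3LYP-D3(BJ)/def2-SVP in the gas phase, came out 0.2 kcal/mol too small, which counts as a hit.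

B: What separates the two members?

A: The barrier in electronic energy above the reactant at its lowest located minimum at ωB97M-V/def2-TZVP//B3LYP-D3(BJ)/def2-SVP in the gas phase of the tert-butoxycarbonyl member lies 2.7 kcal/mol below that of the methyl member.

B: Now the transition states. The group stands on C6. The bond to ask about next is C6-N9.

A: By bond order is meant the Wiberg bond order in the IAO basis, at B3LYP-D3(BJ)/def2-SVP. The share of its change in bond order that C6-N9 has made at the transition state of the tert-butoxycarbonyl member, 48%, is larger than that at the transition state of the methyl member, 40%.

B: Then the other breaking bond, C5-N8, at the methylene end of the ring?

A: The share of its change in bond order that C5-N8 has made at the transition state of the tert-butoxycarbonyl member, 24%, is smaller than that at the transition state of the methyl member, 42%.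

B: Within the methyl member, how do the two bonds stand?

A: C5-N8 and C6-N9 are about equally far along at the transition state of the methyl member.

B: How evenly do the two bonds change in each member?

A: The synchronicity at the transition state of the methyl member, 0.98, is larger than that at the transition state of the tert-butoxycarbonyl member, 0.66.

B: And the two bonds on average?

A: The mean share of their change in bond order that the two breaking bonds have made at the transition state of the methyl member, 41%, and that at the transition state of the tert-butoxycarbonyl member, 36%, are about the same.

B: Where does each transition state sit on the path?

A: The transition state of the methyl member is central, and the transition state of the tert-butoxycarbonyl member is early.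

B: Where does the step end?

A: The reaction energy in electronic energy between the separate, relaxed molecules of the two sides at ωB97M-V/def2-TZVP//B3LYP-D3(BJ)/def2-SVP in the gas phase for the tert-butoxycarbonyl member, -39.7 kcal/mol, is lower than that for the methyl member, -37.3 kcal/mol.

B: Does the share of change in C5-N8 go along with the barrier in this pair?

A: In this pair the lower barrier in electronic energy above the reactant at its lowest located minimum at ωB97M-V/def2-TZVP//B3LYP-D3(BJ)/def2-SVP in the gas phase goes with the smaller share of its change in bond order that C5-N8 has made at the transition state.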